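Three bonds have to change in `C[Se@@:5](=[O:4])[C:3](C)(C)[CH:1](C(F)F)C(F)F>>C[Se:5][OH:4].C[C:3](C)=[C:1](C(F)F)C(F)F`: H1-O4 forms, while H1-C1 and C3-Se5 break. The step drawn here, read from left to right, is a selenoxide syn elimination.

On the left of the arrow, Se5 carries a methyl group, C3 and the doubly bonded O4. C3 carries two methyl groups and is joined to C1, and C1 carries H1 and two difluoromethyl groups. On the right stand two separate molecules. One has O4 between Se5 and H1, with the methyl group still on Se5. The other has C3 and C1 joined by a double bond, with the two methyl groups on C3 and the two difluoromethyl groups on C1. So C1-C3 rises to a double bond and Se5-O4 drops to a single bond. No bond to fluorine and no bond to a methyl group is drawn as changing. The hydrogen H1 passes from carbon to oxygen, and the atoms H1, O4, Se5, C3 and C1 form a ring of five atoms at the transition state.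

Two conventions apply to all that comes. Unless something else is named, an energy here is an electronic energy at B3LYP-D3(BJ)/def2-SVP in the gas phase and a barrier is counted from the minimum at the reactant end of the path. The bond orders are of Wiberg's kind, in the IAO basis.

The atoms to look at are H1, caught between C1 and O4, and C3 on its bond to Se5. 24% into the stretch of the path in which the bonds change, the electronic energy at B3LYP-D3(BJ)/def2-SVP in the gas phase stands at 7.6 kcal/mol above the minimum at the reactant end of the path; H1-O4 is 1.56 Å long (bond order 0.18), H1-C1 is 1.15 Å long (0.71), C3-Se5 is 2.34 Å long (0.64). Where does the transition state lie on this path? The transition state lies at 35% of the stretch of the path in which the bonds change. Judged by how far the bond changes have come at the transition state, 43% on average (under 40% early, over 60% late), the transition state is central; the per cent of the stretch says where it lies on the way, which is another measure. How high does the path climb to reach it? In the calculation the climb comes out as a barrier of 11.2 kcal/mol above the minimum at the reactant end of the path, in electronic energy at B3LYP-D3(BJ)/def2-SVP in the gas phase. Beside it stands a barrier of 17.4 kcal/mol above the minimum at the reactant end of the path, in electronic energy at ωB97M-V/def2-TZVP//B3LYP-D3(BJ)/def2-SVP in the gas phase.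

Two of the drawn changes meet at H1: H1-O4 and H1-C1. Do those two bonds change together, or one after the other? Along the path H1-O4 and H1-C1 change together. Each of the two has its own mark on the stretch. H1-O4 reaches half of its change at 35% of the stretch of the path in which the bonds change, and H1-C1 reaches half of its change at 36% of that stretch. At the saddle point, H1-O4 and H1-C1 are about equally far along at the transition state. And where does C3-Se5, the bond to selenium, reach the same mark? C3-Se5 reaches half of its change at 41% of the stretch of the path in which the bonds change.

The bonds to read next are again H1-O4, H1-C1 and C3-Se5, now beyond the transition state. 74% into the stretch of the path in which the bonds change, the electronic energy at B3LYP-D3(BJ)/def2-SVP in the gas phase stands at 0.5 kcal/mol below the minimum at the reactant end of the path; H1-O4 is 0.99 Å long (bond order 0.80), H1-C1 is 1.95 Å long (0.07), C3-Se5 is 2.80 Å long (0.14). The path goes on beyond the point at 74% of that stretch: the energy there is still 11.4 kcal/mol above the minimum at the product end of the path. The calculation gives a reaction energy of -11.9 kcal/mol between the minima at the two ends of the path, in electronic energy at B3LYP-D3(BJ)/def2-SVP in the gas phase.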